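How high is the barrier of the step `[CH2:7]=[NH+:1][CH2-:8].COC(C[C:4]#[CH:5])OC>>COC(C[C:4]1=[CH:5][CH2:7][NH:1][CH2:8]1)OC`, how long are its two forming bonds at the transition state, and where on the path does that transition state stand?

On seeing these structures, the forecaster thought that a three-atom unit with no stabilizing substituent on either carbon end would be a high-lying, electron-rich dipole. As drawn, from left to right, this step is a 1,3-dipolar cycloaddition of an azomethine ylide to an alkyne. Partner A is `[CH2:7]=[NH+:1][CH2-:8]`, which bears N1, C7 and C8, and partner B is `[CH:5]#[C:4]CC(OC)OC`, which bears C4 and C5. Two bonds form, C7-C5 and C8-C4. C7-N1 drops to a single bond, and C5-C4 drops to a double bond. The product holds C4, C5, C7, N1 and C8 in a ring of five atoms. C5 carries one hydrogen. C4 carries the chain that ends in a carbon with two methoxy groups.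

The forecaster reasoned that partner A should add with ease, since bonding would switch on while the partners were still apart. The forecaster judged partner B to be only weakly activated, since its chain was an ordinary saturated group with no conjugating effect. The forecaster concluded that the reactivity of partner A would carry the step, and a figure for the barrier above the complex of the two partners should rest on that. The transition state should be early, with long forming bonds and the ring still open. Partner B should still be nearly linear at that point. The forecaster assumed that C7 and C8 were equivalent, so any difference between the forming bonds should come from partner B. C5 should be the more accessible end, and the chain on C4 should push the orbital coefficient toward C5. C7-C5 should therefore be somewhat more advanced than C8-C4, and it should be the shorter of the two.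

Now to the height of the step. Unless something else is named, an energy here is an electronic energy at B3LYP-D3(BJ)/def2-TZVP on geometries from B3LYP-D3(BJ)/def2-SVP in the gas phase and a barrier is counted from the complex of the two partners. In the calculation, one set of structures, the saddle point and the minima on both sides as optimised at B3LYP-D3(BJ)/def2-SVP, gives a barrier in electronic energy above the complex of the two partners in the gas phase of 3.5 kcal/mol at B3LYP-D3(BJ)/def2-SVP, 4.9 kcal/mol at M06-2X/def2-TZVP, 2.9 kcal/mol at PBE0-D3(BJ)/def2-TZVP, 5.7 kcal/mol at ωB97X-D/def2-TZVP and 4.4 kcal/mol at B3LYP-D3(BJ)/def2-TZVP. The blind forecast of 7.0 kcal/mol for the barrier in electronic energy above the complex of the two partners at B3LYP-D3(BJ)/def2-TZVP//B3LYP-D3(BJ)/def2-SVP in the gas phase lies 2.6 kcal/mol over the calculated value. The whole step comes to a reaction energy of -75.0 kcal/mol at B3LYP-D3(BJ)/def2-TZVP//B3LYP-D3(BJ)/def2-SVP in the gas phase, in electronic energy, between the minima at the two ends of the path.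

The shape changes of the two partners are the next matter. The electronic distortion energy of partner A at B3LYP-D3(BJ)/def2-SVP in the gas phase, 4.3 kcal/mol, is smaller than that of partner B, 5.7 kcal/mol. Against these costs stands an electronic interaction energy of -10.1 kcal/mol between the two distorted partners at the transition state at B3LYP-D3(BJ)/def2-SVP in the gas phase. The frontier orbitals offer two pairings. The gap from the HOMO of partner B to the LUMO of partner A at B3LYP-D3(BJ)/def2-SVP, 7.4 eV, is larger than the gap from the HOMO of partner A to the LUMO of partner B at B3LYP-D3(BJ)/def2-SVP, 5.4 eV.

Next comes the course of the path. The path has a single stage, and along the path C7-C5 and C8-C4 change together.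

Now the geometry of the transition state, one forming bond at a time. The optimised structure has a C7-C5 distance of 2.52 Å at the transition state. The forecast of 2.30 Å for C7-C5 is 0.22 Å shorter than the calculated value. For the bond to C4, the same structure has a C8-C4 distance of 2.52 Å. The forecast of 2.45 Å for C8-C4 is 0.07 Å shorter than the calculated value and counts as a hit. The finished ring has a C7-C5 distance of 1.51 Å at the product end of the path and a C8-C4 distance of 1.52 Å.

The last question is where the transition state stands between the two ends of the path. By bond order is meant the Wiberg bond order in the IAO basis, by charge the IAO charge, at B3LYP-D3(BJ)/def2-SVP. First the charge. Partner A has given up 0.11 e of charge at the transition state, and partner B has taken up 0.11 e of charge at the transition state. The two forming bonds carry a bond order of 0.21 for C7-C5 at the transition state and a bond order of 0.19 for C8-C4. Inside the partners the bonds carry a bond order of 1.36 for C7-N1, a bond order of 2.66 for C5-C4 and a bond order of 1.36 for N1-C8. C7-C5 has covered 19% of the way to its product bond order, and C8-C4 has covered 18% of the way to its product bond order. On average the two forming bonds stand at 18% of their change in bond order. The blind forecast that the transition state would be early holds: the transition state is early.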